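Which bonds have to be made and broken in `COC[N:7]=[N+:6]=[N-:1].c1cc(C[C:9]#[CH:2])co1>>COC[n:7]1[n:6][n:1][cH:2][c:9]1Cc1ccoc1`, and what stands on each side of the arrow?

N7-C9 and N1-C2 are the two new bonds, and what is given up is one of the three bonds between C9 and C2.

The step drawn here, read from left to right, is a 1,3-dipolar cycloaddition of an azide to an alkyne.

Take the left side of the arrow one molecule at a time. The azide is a chain of three nitrogens, N7, N6 and N1, with a formal plus charge on N6 and a formal minus charge on N1. N7 is the substituted end of that chain: it carries a methoxymethyl group, a methylene with a methoxy group on it. N1 is the bare end. The alkyne is a terminal one: C2 carries its hydrogen, and C9 carries a methylene that leads to a beta carbon of a furan ring. The new bonds pair the azide end that bears a group with the alkyne carbon that bears a group, and the bare end with the carbon that bears the hydrogen. On the right of the arrow stands one molecule, a triazole: a five-membered ring of three adjacent nitrogens and two adjacent carbons, drawn with no formal charges. The methoxymethyl group and the furan-bearing methylene stand on neighbouring ring atoms, one nitrogen and one carbon.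

The class is one in which two molecules become one; the two reaction energies told here are taken between the separate, relaxed molecules of the two sides, as the product side's energy less the reactant side's; energies, geometries and harmonic frequencies alike come from B3LYP-D3(BJ)/def2-SVP, gas phase; free energies are for ideal gases at 298.15 K, each species at 1 atm. In electronic energy the reaction energy is -77.9 kcal/mol, in free energy -59.2 kcal/mol: this step's correction comes to +18.7 kcal/mol. Two molecules end as one, so free motion has turned into vibration: the entropy term alone comes to +14.7 kcal/mol; the remaining +4.0 kcal/mol of the correction comes from zero-point energy and thermal enthalpy. For the 22,021 computed steps of whatever class in which two molecules become one, the largest with 28 non-hydrogen atoms, +18.1 kcal/mol is the median correction, and from +16.1 kcal/mol to +19.7 kcal/mol lie four in five; without a class to go by, the estimate is the electronic reaction energy plus 18.1 kcal/mol, give or take 2.0 kcal/mol. That margin comes from the classes counted, most of them cycloadditions, and does not hold for every class: many steps that join two molecules add only about 15 kcal/mol. Set apart as this class, 427 counted steps show a median correction of +18.3 kcal/mol, with +16.9 kcal/mol to +19.8 kcal/mol for four in five; the step told here stands inside that range. To estimate the reaction energy in free energy of a further step of this class, add 18.3 kcal/mol to its electronic reaction energy and allow 1.5 kcal/mol, that range's farthest reach from its median; a margin here is on the correction alone, not on the reaction energy's own accuracy. The coarser rule, worked on this step, gives -59.8 kcal/mol where the calculation has -59.2 kcal/mol: 0.6 kcal/mol apart, inside the coarser rule's margin of 2.0 kcal/mol. Worked with the class's median, -77.9 kcal/mol plus 18.3 kcal/mol comes to -59.6 kcal/mol, 0.4 kcal/mol from the computed -59.2 kcal/mol, inside the class's margin of 1.5 kcal/mol; of the two the class's rule lands nearer.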